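Here is what I have: `CCCc1c[c:5]([O:11][CH2:7][CH:10]=[CH2:2])[cH:8][cH:3][cH:4]1>>CCCC1=C[C:5](=[O:11])[C@@H:8]([CH2:2][CH:10]=[CH2:7])[CH:3]=[CH:4]1`. I read the groups first. The ring carbon C5 carries the ether oxygen O11. O11 carries the allyl chain, running C7, C10, C2, with the double bond between C10 and C2. C8 is the ring carbon next to C5, and it bears a hydrogen. The propyl group sits para to C8.

The step drawn here, read from left to right, is a Claisen-type [3,3]-sigmatropic rearrangement of an allyl vinyl or allyl aryl ether, sulfide or amine.

Now the bonds. C8-C2 forms. O11-C7 breaks. C5-O11 rises to a double bond. C7-C10 rises to a double bond, and C10-C2 drops to a single bond. In the ring, C8-C3 drops to a single bond and C3-C4 rises to a double bond. The saddle point is a boat: O11, C7, C10, C2, C8 and C5 form its ring.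

What should that cost? The forecaster reasoned that bonding in the ring would have to be disrupted at the saddle point, so the barrier should carry that cost. The forecaster expected the boat to add a further charge through eclipsing. The forecaster reasoned that the step would give up the stabilisation of the benzene ring. It expected the new carbon-oxygen double bond to repay part of that loss. It also expected a carbon-carbon single bond to be a gain over the carbon-oxygen single bond, which it mistook for the weaker of the two; a typical carbon-oxygen single bond is about as strong or slightly stronger. The forecaster expected the product to lie below the ether.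

So how high is the saddle point? For everything that comes, energies are given in electronic energy at ωB97M-V/def2-TZVP//B3LYP-D3(BJ)/def2-SVP in the gas phase and a barrier is counted from the reactant at its lowest located minimum, unless something else is named. The calculation gives a barrier that comes to 45.1 kcal/mol above the reactant at its lowest located minimum, in electronic energy at ωB97M-V/def2-TZVP//B3LYP-D3(BJ)/def2-SVP in the gas phase. On the height of the climb, the blind forecast of 36.0 kcal/mol for the barrier in electronic energy above the reactant at its lowest located minimum at ωB97M-V/def2-TZVP//B3LYP-D3(BJ)/def2-SVP in the gas phase lies 9.1 kcal/mol under the calculated value.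

I take the kinds of energy one at a time. Zero-point energy is the vibrational energy a molecule keeps even at absolute zero. With it included, I have a barrier that comes to 43.5 kcal/mol above the reactant at its lowest located minimum, in electronic energy with zero-point energy at ωB97M-V/def2-TZVP//B3LYP-D3(BJ)/def2-SVP in the gas phase. Enthalpy brings a barrier that comes to 43.2 kcal/mol above the reactant at its lowest located minimum, in enthalpy at ωB97M-V/def2-TZVP//B3LYP-D3(BJ)/def2-SVP in the gas phase. Free energy comes next, as a barrier that comes to 44.6 kcal/mol above the reactant at its lowest located minimum, in free energy (harmonic, 1 atm) at ωB97M-V/def2-TZVP//B3LYP-D3(BJ)/def2-SVP in the gas phase. The treatment of low modes brings a barrier that comes to 44.1 kcal/mol above the reactant at its lowest located minimum, in free energy (low modes after Grimme, 1 atm) at ωB97M-V/def2-TZVP//B3LYP-D3(BJ)/def2-SVP in the gas phase. The standard state is my last switch, with a barrier that comes to 44.6 kcal/mol above the reactant at its lowest located minimum, in free energy (harmonic, 1 M) at ωB97M-V/def2-TZVP//B3LYP-D3(BJ)/def2-SVP in the gas phase and a barrier that comes to 44.1 kcal/mol above the reactant at its lowest located minimum, in free energy (low modes after Grimme, 1 M) at ωB97M-V/def2-TZVP//B3LYP-D3(BJ)/def2-SVP in the gas phase.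

Now I hold the geometries still and change the method. Keeping the structures of the saddle point and of the minima on both sides as B3LYP-D3(BJ)/def2-SVP gave them, the barrier in electronic energy above the reactant at its lowest located minimum in the gas phase is 38.0 kcal/mol at B3LYP-D3(BJ)/def2-SVP, 36.4 kcal/mol at B3LYP-D3(BJ)/6-31G(d), 41.9 kcal/mol at PBE0-D3(BJ)/def2-SVP and 45.1 kcal/mol at ωB97M-V/def2-TZVP. I check each shift in turn. From B3LYP-D3(BJ)/def2-SVP to B3LYP-D3(BJ)/6-31G(d)//B3LYP-D3(BJ)/def2-SVP the barrier, counted from the reactant at its lowest located minimum, falls by 1.6 kcal/mol; both barriers are in electronic energy in the gas phase. From B3LYP-D3(BJ)/def2-SVP to PBE0-D3(BJ)/def2-SVP//B3LYP-D3(BJ)/def2-SVP the barrier, counted from the reactant at its lowest located minimum, rises by 3.9 kcal/mol; both barriers are in electronic energy in the gas phase.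

Continuum solvent comes last. In the first model, going from the gas phase to a conductor-like polarizable continuum model of acetonitrile at B3LYP-D3(BJ)/def2-SVP, in electronic energy, lowers the barrier, counted from the reactant at its lowest located minimum, by 2.0 kcal/mol. Beside it, going from the gas phase to the SMD (solvation model based on density) continuum model of acetonitrile at B3LYP-D3(BJ)/def2-SVP, in electronic energy, lowers the barrier, counted from the reactant at its lowest located minimum, by 1.3 kcal/mol. For the other solvent, going from the gas phase to the SMD (solvation model based on density) continuum model of toluene at B3LYP-D3(BJ)/def2-SVP, in electronic energy, moves the barrier, counted from the reactant at its lowest located minimum, by 0.7 kcal/mol: the two values count as about the same.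

Where does the step lead? I write down a 9.6 kcal/mol reaction energy between the minima at the two ends of the path, in electronic energy at ωB97M-V/def2-TZVP//B3LYP-D3(BJ)/def2-SVP in the gas phase. I also note a 10.9 kcal/mol reaction energy between the minima at the two ends of the path, in electronic energy at B3LYP-D3(BJ)/def2-SVP in the gas phase. I then take a 7.6 kcal/mol reaction energy between the reactant and the product, each at its lowest located minimum, in electronic energy at ωB97M-V/def2-TZVP//B3LYP-D3(BJ)/def2-SVP in the gas phase. The blind forecast of -5.0 kcal/mol for the reaction energy in electronic energy between the reactant and the product, each at its lowest located minimum at ωB97M-V/def2-TZVP//B3LYP-D3(BJ)/def2-SVP in the gas phase lies 12.6 kcal/mol under the calculated value.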